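The reactant `C[C:9](=[O:8])[N:4](O)[C:1](C)(C)C` carries three groups on N4: a hydroxyl group, the tert-butyl group through its quaternary carbon C1, and the acetyl carbon C9. C9 bears a methyl group and the doubly bonded oxygen O8. In the product `C/[C:9](=[N:4]\O)[O:8][C:1](C)(C)C` the tert-butyl group sits on O8, and N4 keeps its hydroxyl group.

Which bonds must change? C1-N4 breaks and C1-O8 forms. C9-O8 drops to a single bond, and C9-N4 rises to a double bond. The labelled reaction is `C[C:9](=[O:8])[N:4](O)[C:1](C)(C)C>>C/[C:9]([O:8][C:1](C)(C)C)=[N:4]\O`. The reacting atoms C1, N4, C9 and O8 form a ring of four atoms at the transition state.

What would one expect from the structures alone? The forecaster reasoned that a saturated carbon cannot migrate across three atoms through a tidy cyclic array of bonding orbitals. The step should therefore lean on the ability of a tertiary carbon to bear positive charge. The forecaster pictured a cation-like tert-butyl group over an anion-like partner that shares its negative charge between O8 and N4. Such a separation of charge with no solvent around it was expected to cost a great deal of energy.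

On the sequence, the forecaster argued that the bond to nitrogen should loosen before the bond to oxygen begins to form in earnest. The forecaster judged the imidate product to be less favourable than the amide, so it expected the energy to peak late on the way. The cation was expected never to settle into a minimum, so the path should run through a single continuous stage.

Now the path itself, from the reactant end. Two conventions come before any number: the level is B3LYP-D3(BJ)/def2-SVP in the gas phase and the energies are given in electronic energy, unless something else is named; a barrier is counted from the minimum at the reactant end of the path. Further, the charges are IAO charges and the bond orders are of Wiberg's kind, in the IAO basis.

Where do the atoms stand near the start of the stretch? The thing to look at is the distance from C1 to each of its two partners: at 2% of the stretch of the path in which the bonds change the electronic energy at B3LYP-D3(BJ)/def2-SVP in the gas phase is 20.2 kcal/mol above the minimum at the reactant end of the path, with C1-O8 at 2.67 Å (bond order 0.01), C1-N4 at 1.70 Å (0.82).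

How high is the top? At the geometry's own level the path passes over a barrier of 62.3 kcal/mol in electronic energy above the minimum at the reactant end of the path at B3LYP-D3(BJ)/def2-SVP in the gas phase. The second level, on the same geometries, yields a barrier of 65.6 kcal/mol in electronic energy above the minimum at the reactant end of the path at ωB97M-V/def2-TZVP//B3LYP-D3(BJ)/def2-SVP in the gas phase. On the height, the blind forecast of 44.0 kcal/mol for the barrier in electronic energy above the minimum at the reactant end of the path at B3LYP-D3(BJ)/def2-SVP in the gas phase came out 18.3 kcal/mol too low.

Where on the stretch does that top lie? In the calculation, the transition state comes at 58% of the stretch of the path in which the bonds change. The blind forecast that the transition state would be late does not hold: judged by how far the bond changes have come, the transition state is central.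

Do the two bonds to C1 change one after the other? The midpoints of the two changes answer this: C1-N4 reaches half of its change at 38% of the stretch of the path in which the bonds change, and C1-O8 reaches half of its change at 70% of that stretch. As for the sequence, the blind forecast that C1-N4 would change before C1-O8 along the path holds: along the path C1-N4 changes before C1-O8.

Does the path pause anywhere between the two changes? Regarding its shape, the forecast that the path would run in one stage holds: along the path the bonds change in one stage.

What remains is the product end of the stretch, where the same two distances from C1 are worth reading again: at 99% of the stretch of the path in which the bonds change the electronic energy at B3LYP-D3(BJ)/def2-SVP in the gas phase is 32.7 kcal/mol above the minimum at the reactant end of the path, with C1-O8 at 1.64 Å (bond order 0.79), C1-N4 at 2.56 Å (0.02).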